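`C[C:4]1(C)[O:1][CH:8]=[C:9]1C(=O)C(F)(F)F>>C[C:4](C)=[C:9](C(=O)C(F)(F)F)[CH:8]=[O:1]`

`C[C:4]1(C)[O:1][CH:8]=[C:9]1F>>C[C:4](C)=[C:9](F)[CH:8]=[O:1]`

The pair shown is made of two reactions of a single class: from left to right as drawn, a four-electron ring opening of a 2H-oxete each time.

What stays the same in both reactions is the frame of the left-hand side: a four-membered ring of one oxygen and three carbons, with one carbon-carbon double bond in it. The ring atoms run in the order O1, C4, C9, C8 and back to O1. C4 bears two methyl groups, C8 bears one hydrogen, and the double bond joins C8 to C9. The right-hand side of each reaction is an open chain, an aldehyde with C8 as its carbonyl carbon and O1 as its carbonyl oxygen. O1-C4 breaks, and the ring is gone. O1-C8 rises to a double bond, C9-C4 rises to a double bond, and C8-C9 drops to a single bond. The one group that is changed stands on C9: the trifluoroacetyl member carries a trifluoroacetyl group there, joined through its carbonyl carbon, and the fluoro member carries a fluorine atom. On each side the group sits directly on an atom whose bonds change. On the left-hand side that atom is a ring member between C4 and C8; on the right-hand side it is doubly bonded to C4 and singly bonded to the aldehyde carbon C8.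

Both reaction energies are defined alike: the difference between the reactant and the product, each at its lowest located minimum, with the left-hand side subtracted; lower means further towards the negative; at 1.0 kcal/mol or less apart, two reaction energies are too close to call; the same structures, those optimised at B3LYP-D3(BJ)/def2-SVP, are used at both levels; the four reaction energies are electronic energies, computed for the gas phase. At M06-2X/def2-TZVP the trifluoroacetyl member shows a reaction energy of -11.0 kcal/mol, the fluoro member one of -27.6 kcal/mol: the fluoro member is lower in reaction energy by 16.6 kcal/mol. Taken at ωB97M-V/def2-TZVP, the reaction energy is -10.4 kcal/mol in the trifluoroacetyl member's case and -27.4 kcal/mol in the fluoro member's: a difference of 17.0 kcal/mol, and the fluoro member lies lower. On paper, the fluoro member's reaction forwards and the trifluoroacetyl member's backwards add up to an exchange, whose energy is the fluoro member's reaction energy less the trifluoroacetyl member's. The shifts from M06-2X/def2-TZVP to ωB97M-V/def2-TZVP are +0.6 kcal/mol (the trifluoroacetyl member) and +0.2 kcal/mol (the fluoro member); the difference between the two changes by 0.4 kcal/mol, from -16.6 kcal/mol to -17.0 kcal/mol. From 264 reactions of this class 368 pairs were formed and counted: signs aside, the median is 0.3 kcal/mol for a reaction energy's shift and 0.4 kcal/mol for a difference's change, and 0.8 kcal/mol bounds the change in eight pairs out of ten; of 296 pairs with a lower member at M06-2X/def2-TZVP, that member is still the lower at ωB97M-V/def2-TZVP in 280, the other one in none, and the call is too close in 16; that count includes this pair. If the pair is a new one of this class, the difference at M06-2X/def2-TZVP is kept as the estimate at ωB97M-V/def2-TZVP, with 0.8 kcal/mol either way covering eight cases out of ten; the ranking is kept in 280 of 296 ranked pairs; single reaction energies are shifted no more than differences in this class: 0.3 kcal/mol against 0.4 kcal/mol in the median; the 0.8 kcal/mol reflects how the differences scatter, not how accurate either level is. Carried over unchanged, this pair's difference would be off by 0.4 kcal/mol, within the 0.8 kcal/mol allowed; and the fluoro member keeps the lower reaction energy from M06-2X/def2-TZVP to ωB97M-V/def2-TZVP.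

How often such an estimate holds was counted on some computed cases of the class; for further cases it may hold less often.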